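`C[C:6]#[N+:2][CH2-:7].C/[N:9]=[CH:4]/CCC#N`

A methyl group on C6 and two hydrogens on C7 stand at the carbon ends of one reactant, and a methyl group on N9 and a hydrogen with a cyanoethyl chain on C4 stand at the reacting atoms of the other, in `C[C:6]#[N+:2][CH2-:7].C/[N:9]=[CH:4]/CCC#N>>C[C:6]1=[N:2][CH2:7][N:9](C)[C@H:4]1CCC#N`. As drawn, from left to right, this step is a 1,3-dipolar cycloaddition of a nitrile ylide to an imine. The ylide `[CH2-:7][N+:2]#[C:6]C` is drawn with a triple bond from C6 to N2, a formal positive charge on N2 and a formal negative charge on C7. The imine `C/[N:9]=[CH:4]/CCC#N` is drawn with a double bond from N9 to C4, and its chain of two methylene groups ends in the cyano group. The product `C[C:6]1=[N:2][CH2:7][N:9](C)[C@H:4]1CCC#N` is one neutral molecule with a five-membered ring. Two bonds are new on the product side: C6-C4 forms between the ylide's methyl-bearing carbon and the imine carbon, and C7-N9 forms between the ylide's methylene end and the imine nitrogen. C4-N9 drops to a single bond, and the triple bond of the ylide is a double bond in the product. Neither formal charge remains. C4 now bears hydrogen, the chain, C6 and N9, and is drawn as a stereocentre. Electronic energies in the gas phase are used throughout; only the level of the energy changes: the geometries are those of B3LYP-D3(BJ)/def2-SVP; reaction energies are differences between the separate, relaxed molecules of the two sides. This step's reaction energy reads -64.9 kcal/mol at M06-2X/def2-TZVP and -68.0 kcal/mol at ωB97M-V/def2-TZVP: the reaction energy shifts by -3.1 kcal/mol. In this class, with 45 steps counted, the median shift is -2.6 kcal/mol, with eight of ten between -3.1 kcal/mol and -2.2 kcal/mol; this step, one of those counted, lies at the lower end of that span. For a further step of this class, its reaction energy at M06-2X/def2-TZVP less 2.6 kcal/mol stands for the one at ωB97M-V/def2-TZVP, usually to within 0.5 kcal/mol (how far the span above reaches from its median); the margin is on the shift between the two levels alone, not on how accurate either level is. For this step the rule yields -64.9 kcal/mol less 2.6 kcal/mol, that is -67.5 kcal/mol, against -68.0 kcal/mol at ωB97M-V/def2-TZVP, 0.5 kcal/mol away, inside the margin.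

How often such an estimate holds was counted on some computed cases of the class; for further cases it may hold less often.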